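Question: in the step `CS[C:7](=[S:9])[O:5][c:4]1cccc(-c2ccc(Br)cc2)c1>>CS[C:7]([S:9][c:4]1cccc(-c2ccc(Br)cc2)c1)=[O:5]`, what are the two molecules, and which bonds are new and which are gone between the labelled atoms?

The step drawn here, read from left to right, is a 1,3 shift of an aryl group from oxygen to sulfur in O-aryl thiono compounds.

On the left, C4 is a carbon of a benzene ring, and both ring positions next to it carry hydrogen. A para-bromophenyl group stands on this ring, meta to C4, with the bromine on the outer ring opposite the bond that joins the two rings. O5 links C4 to C7. Besides O5, C7 carries a methylthio group and a double bond to S9, and S9 is a terminal atom bonded to C7 alone. The reactant is therefore a neutral dithiocarbonate with its aryl group on oxygen, and its reacting atoms form the chain C4-O5-C7-S9.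

On the right stands an isomer of that molecule, also neutral: a dithiocarbonate with its aryl group on sulfur. Its reacting atoms form the chain C4-S9-C7-O5, in which S9 links the ring carbon C4 to C7 and O5 is the terminal atom, bonded to C7 alone. C7 in the product is a carbonyl carbon, with two sulfur atoms as its single-bonded partners.

The new bond is C4-S9, and C4-O5 is gone. O5-C7 rises to a double bond. C7-S9 drops to a single bond.

Each reaction energy is taken between the reactant and the product, each at its lowest located minimum; one set of geometries, optimised at B3LYP-D3(BJ)/def2-SVP, serves both levels; electronic energies in the gas phase are used throughout.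

This step's reaction energy reads -13.5 kcal/mol at B3LYP-D3(BJ)/def2-SVP and -15.0 kcal/mol at ωB97M-V/def2-TZVP; that is a shift of -1.5 kcal/mol.

Over 253 counted steps of this class, the shift has its median at -1.4 kcal/mol; -1.9 kcal/mol to -1.0 kcal/mol holds eight of ten; this step is among those counted and lies inside that span.

As to a further step of the class, the class's rule gives that step's reaction energy at ωB97M-V/def2-TZVP as the one at B3LYP-D3(BJ)/def2-SVP less 1.4 kcal/mol, give or take 0.5 kcal/mol (how far that span reaches from its median); it is the shift's spread that the margin measures: how near either level comes to the true value is another matter.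

Applied to this step, the rule turns -13.5 kcal/mol into -14.9 kcal/mol (less 1.4 kcal/mol); at ωB97M-V/def2-TZVP the calculation gives -15.0 kcal/mol, a gap of 0.1 kcal/mol, inside the margin; taken over unchanged, the value at B3LYP-D3(BJ)/def2-SVP would lie 1.5 kcal/mol from the one at ωB97M-V/def2-TZVP.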